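`F[C:6](=[CH2:8])[CH:7]=[O:9].C1C[CH:4]=[CH:1]O1`

Start with the ring of six reacting atoms at the saddle point, C8, C6, C7, O9, C1 and C4, and read where they come from in the reaction as drawn: `F[C:6](=[CH2:8])[CH:7]=[O:9].C1C[CH:4]=[CH:1]O1>>F[C:6]1=[CH:7][O:9][C@@H:1]2OCC[C@@H:4]2[CH2:8]1`. As drawn, from left to right, this step is a hetero-Diels-Alder reaction of a heterodiene with an alkene. What is the heterodiene? It is `[CH2:8]=[C:6](F)[CH:7]=[O:9]`, an open chain in which the methylene end C8 is double-bonded to C6, C6 carries fluorine and is singly bonded to C7, and C7, with its one hydrogen, is double-bonded to O9. And the alkene? It is `[CH:4]1=[CH:1]OCC1`, a five-membered ring with one oxygen. Its double bond is C4-C1: C1 is bonded to the ring oxygen, C4 to a ring methylene, and each of the two carries one hydrogen. Which bonds change? Two bonds form: C8-C4 and O9-C1. C8-C6 drops to a single bond, and so does C7-O9, while C6-C7 rises to a double bond. C4-C1 drops to a single bond. The shape at the saddle point is endo: the rest of the ring that holds C4 and C1 points towards C6 and C7. What is new in the product, `F[C:6]1=[CH:7][O:9][C@@H:1]2OCC[C@@H:4]2[CH2:8]1`? You now have a six-membered ring with one oxygen, sharing C4-C1 with the old ring, and C1 bears two oxygens. The two barriers told here count from the separated molecules; in this class two molecules meet at the saddle point; all at B3LYP-D3(BJ)/def2-SVP, geometries and harmonic frequencies too, as ideal gases at 298.15 K and 1 atm each. Zero-point energy, thermal enthalpy and entropy all change on the way up; the first two changes, and minus the temperature times the third, make the electronic barrier a free energy of activation. This step's barrier is 11.0 kcal/mol in electronic energy and 26.6 kcal/mol in free energy: a correction of +15.6 kcal/mol. Taken alone the entropy term amounts to +14.4 kcal/mol; joining two freely moving molecules into one unit at the saddle point trades translation and rotation for vibration. Four in five of 153 counted steps of the class show a correction from +13.8 kcal/mol to +15.5 kcal/mol, median +14.6 kcal/mol; this step's correction lies over that range. An estimate for a further step of the class: its electronic barrier and 14.6 kcal/mol on top, give or take 0.9 kcal/mol; at least four counted steps in five bear that out. Applied here the rule yields 25.6 kcal/mol, the calculation 26.6 kcal/mol; that leaves 1.0 kcal/mol, which is outside the margin. With the geometries unchanged, a better level, ωB97M-V/def2-TZVP, gives this step an electronic barrier of 19.2 kcal/mol.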